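Let us start at the whiteboard with what sits on the reacting atoms in `CC[N+:8](=[CH2:5])[O-:7].CC(=O)OCC[C:1]#[CH:3]>>CC[N:8]1[CH2:5][C:1](CCOC(C)=O)=[CH:3][O:7]1`. On the left, C5 carries two hydrogens and a double bond to N8. N8 carries the formal positive charge, an ethyl group and O7, and O7 carries the formal negative charge. On the right, C3 is the terminal alkyne carbon with its one hydrogen. C1 bears a chain of two methylene groups that ends in an ester group. Two bonds must form, C5-C1 and O7-C3, and C5-N8 drops to a single bond. We can read off a five-membered product ring of C5, C1, C3, O7 and N8, with a double bond between C1 and C3.

As drawn, from left to right, this step is a 1,3-dipolar cycloaddition of a nitrone to an alkyne.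

What would we predict from the drawing alone? The forecaster judged the nitrone a small dipole. It thought the ester group too remote to conjugate with the triple bond. The forecaster reasoned that oxygen on the terminal carbon was the less favoured orientation. One would then expect a barrier somewhat above what such a pair would otherwise show. The forecaster reasoned that a triple bond was traded for two new single bonds and a double bond, and it expected a strongly downhill step.

Now we turn to the calculation. Here the level is ωB97M-V/def2-TZVP//B3LYP-D3(BJ)/def2-SVP in the gas phase, energies are told in electronic energy and a barrier is measured from the separated molecules, save where something else is named. The climb comes out as a barrier of 14.6 kcal/mol at ωB97M-V/def2-TZVP//B3LYP-D3(BJ)/def2-SVP in the gas phase, in electronic energy, above the separated molecules. As for that climb, the blind forecast of 18.0 kcal/mol for the barrier in electronic energy above the separated molecules at ωB97M-V/def2-TZVP//B3LYP-D3(BJ)/def2-SVP in the gas phase proved 3.4 kcal/mol too high.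

From where do we count? The two partners also form a complex, and the calculation gives a barrier of 20.1 kcal/mol at ωB97M-V/def2-TZVP//B3LYP-D3(BJ)/def2-SVP in the gas phase, in electronic energy, above the complex of the two partners. Setting the two zeros side by side, counted from the complex of the two partners the barrier in electronic energy at B3LYP-D3(BJ)/def2-SVP in the gas phase is 7.9 kcal/mol higher than counted from the separated molecules. One caution: in a basis of this size each partner borrows the other's basis functions once the two are close, which lowers the complex and the transition state by a few kcal/mol against the separated molecules (basis-set superposition).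

Let us now hold the structures still and change the method. Keeping the structures of the saddle point and of the minima on both sides as B3LYP-D3(BJ)/def2-SVP gave them, the barrier in electronic energy above the separated molecules in the gas phase is 8.7 kcal/mol at B3LYP-D3(BJ)/def2-SVP, 17.5 kcal/mol at B3LYP/6-31G(d), 14.3 kcal/mol at B3LYP-D3(BJ)/def2-TZVP, 15.0 kcal/mol at ωB97X-D/6-311+G(d,p) and 14.6 kcal/mol at ωB97M-V/def2-TZVP. Taking the shifts in turn, in electronic energy in the gas phase, the change from B3LYP-D3(BJ)/def2-SVP to B3LYP/6-31G(d)//B3LYP-D3(BJ)/def2-SVP raises the barrier, counted from the separated molecules, by 8.8 kcal/mol. Next, in electronic energy in the gas phase, the change from B3LYP-D3(BJ)/def2-SVP to B3LYP-D3(BJ)/def2-TZVP//B3LYP-D3(BJ)/def2-SVP raises the barrier, counted from the separated molecules, by 5.6 kcal/mol. Then, in electronic energy in the gas phase, the change from B3LYP-D3(BJ)/def2-SVP to ωB97X-D/6-311+G(d,p)//B3LYP-D3(BJ)/def2-SVP raises the barrier, counted from the separated molecules, by 6.3 kcal/mol.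

Where does the step lead us? The path has a -42.9 kcal/mol reaction energy at ωB97M-V/def2-TZVP//B3LYP-D3(BJ)/def2-SVP in the gas phase, in electronic energy, between the minima at the two ends of the path. It also shows a -41.2 kcal/mol reaction energy at B3LYP-D3(BJ)/def2-SVP in the gas phase, in electronic energy, between the minima at the two ends of the path. The two sides show a -49.8 kcal/mol reaction energy at ωB97M-V/def2-TZVP//B3LYP-D3(BJ)/def2-SVP in the gas phase, in electronic energy, between the separate, relaxed molecules of the two sides. The blind forecast of -40.0 kcal/mol for the reaction energy in electronic energy between the separate, relaxed molecules of the two sides at ωB97M-V/def2-TZVP//B3LYP-D3(BJ)/def2-SVP in the gas phase proved 9.8 kcal/mol too high.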